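Here is our step on the board: `C[CH:6](C)[CH2:5][C:9](N)=[N+:3]=[CH-:7]>>C[CH:6](C)/[CH:7]=[N:3]\[C:9](N)=[CH2:5]`.

Let us start on the left side. C9 carries an amino group and is doubly bonded to N3, and N3 is doubly bonded to the end carbon C7, which has one hydrogen. N3 bears the formal positive charge, C7 the formal negative one. C9 also holds the methylene carbon C5, and next to C5 sits C6, a carbon with one hydrogen and two methyl groups.

Now the right side. C6 is joined to C7, so a new bond forms there, and C6-C5 breaks. One bond forms and one breaks, as drawn. C9-C5 rises to a double bond and C9-N3 drops to a single bond. The amino group stays on C9, and C5 is now a methylene end.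

We have one saddle point between two minima. That saddle point and the minima on both sides were optimised at B3LYP-D3(BJ)/def2-SVP in gas phase, and every other level on our list is a single point on those structures. So we ask: how high is the saddle point, and how large is the reaction energy? And how far do these numbers differ from one level to the next?

The level is B3LYP-D3(BJ)/def2-SVP in the gas phase and the energies are given in electronic energy, unless something else is named; a barrier is counted from the minimum at the reactant end of the path. The step carries a barrier of 59.0 kcal/mol in electronic energy above the minimum at the reactant end of the path at B3LYP-D3(BJ)/def2-SVP in the gas phase. The path ends with a -27.9 kcal/mol reaction energy in electronic energy between the minima at the two ends of the path at B3LYP-D3(BJ)/def2-SVP in the gas phase.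

Next on our list is B3LYP/def2-SVP, on the structures we already have. Here the step carries a barrier of 60.2 kcal/mol in electronic energy above the minimum at the reactant end of the path at B3LYP/def2-SVP//B3LYP-D3(BJ)/def2-SVP in the gas phase. Going from B3LYP-D3(BJ)/def2-SVP to B3LYP/def2-SVP//B3LYP-D3(BJ)/def2-SVP, in electronic energy in the gas phase, raises the barrier, counted from the minimum at the reactant end of the path, by 1.3 kcal/mol. The path ends here with a -28.4 kcal/mol reaction energy in electronic energy between the minima at the two ends of the path at B3LYP/def2-SVP//B3LYP-D3(BJ)/def2-SVP in the gas phase.

The remaining name on the board is M06-2X/def2-TZVP, a different functional with a different basis set. With this one we write down a barrier of 62.2 kcal/mol in electronic energy above the minimum at the reactant end of the path at M06-2X/def2-TZVP//B3LYP-D3(BJ)/def2-SVP in the gas phase. Beside it goes a -31.5 kcal/mol reaction energy in electronic energy between the minima at the two ends of the path at M06-2X/def2-TZVP//B3LYP-D3(BJ)/def2-SVP in the gas phase. Going from B3LYP-D3(BJ)/def2-SVP to M06-2X/def2-TZVP//B3LYP-D3(BJ)/def2-SVP, in electronic energy in the gas phase, raises the barrier, counted from the minimum at the reactant end of the path, by 3.2 kcal/mol.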